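`COc1ccc([C:2]#[N+:3][CH2-:5])cc1.N#CC[CH:1]=[CH2:9]`

Two bonds have to be made here, and nothing in the drawing has to be broken outright. C2-C1 forms and C5-C9 forms. They join `COc1ccc([C:2]#[N+:3][CH2-:5])cc1` to `N#CC[CH:1]=[CH2:9]` and give `COc1ccc([C:2]2=[N:3][CH2:5][CH2:9][C@@H:1]2CC#N)cc1`. In the product C2, N3, C5, C9 and C1 make up a five-membered ring. C1-C9, the alkene bond, drops to a single bond, and C2-N3 drops from a triple to a double bond. C1 carries the cyanomethyl group and ends up next to C2, which bears the methoxyphenyl ring; C9 is the unsubstituted methylene end and is joined to C5.

So much can be read from the structures. What has to be known next is an energy, and an energy means nothing until its terms are fixed. By convention, what follows is electronic energy at B3LYP-D3(BJ)/def2-SVP in the gas phase wherever nothing else is named, with each barrier counted from the separated molecules. The saddle point and the minima on both sides were optimised at that level; every other level named below is a single point on those geometries.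

How high is the saddle point above the two molecules taken apart? The optimisation's own answer is a 0.2 kcal/mol barrier in electronic energy above the separated molecules at B3LYP-D3(BJ)/def2-SVP in the gas phase. And what is released once both bonds are closed? For that the same calculation yields a reaction energy in electronic energy between the separate, relaxed molecules of the two sides at B3LYP-D3(BJ)/def2-SVP in the gas phase that comes to -72.2 kcal/mol.

A sceptic now asks what is left of that barrier when the level is exchanged. Take the related hybrid level at the start. It gives a 7.4 kcal/mol barrier in electronic energy above the separated molecules at B3LYP/6-31G(d)//B3LYP-D3(BJ)/def2-SVP in the gas phase. Set against the optimisation's level, going from B3LYP-D3(BJ)/def2-SVP to B3LYP/6-31G(d)//B3LYP-D3(BJ)/def2-SVP, in electronic energy in the gas phase, raises the barrier, counted from the separated molecules, by 7.1 kcal/mol. Its figure for the whole step is a reaction energy in electronic energy between the separate, relaxed molecules of the two sides at B3LYP/6-31G(d)//B3LYP-D3(BJ)/def2-SVP in the gas phase that comes to -68.1 kcal/mol.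

What does a level of another family say? Here one finds a 3.7 kcal/mol barrier in electronic energy above the separated molecules at M06-2X/def2-TZVP//B3LYP-D3(BJ)/def2-SVP in the gas phase. As for the shift, going from B3LYP-D3(BJ)/def2-SVP to M06-2X/def2-TZVP//B3LYP-D3(BJ)/def2-SVP, in electronic energy in the gas phase, raises the barrier, counted from the separated molecules, by 3.4 kcal/mol. The two sides are separated by a reaction energy in electronic energy between the separate, relaxed molecules of the two sides at M06-2X/def2-TZVP//B3LYP-D3(BJ)/def2-SVP in the gas phase that comes to -74.3 kcal/mol.

There remain two range-separated levels, which share everything but the basis set. With the basis set of the optimisation, the result is a 2.7 kcal/mol barrier in electronic energy above the separated molecules at ωB97X-D/def2-SVP//B3LYP-D3(BJ)/def2-SVP in the gas phase, and going from B3LYP-D3(BJ)/def2-SVP to ωB97X-D/def2-SVP//B3LYP-D3(BJ)/def2-SVP, in electronic energy in the gas phase, raises the barrier, counted from the separated molecules, by 2.5 kcal/mol. For the step as a whole, on the same geometries, comes a reaction energy in electronic energy between the separate, relaxed molecules of the two sides at ωB97X-D/def2-SVP//B3LYP-D3(BJ)/def2-SVP in the gas phase that comes to -81.3 kcal/mol.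

And with the other basis set? On the same geometries the answer is a 3.3 kcal/mol barrier in electronic energy above the separated molecules at ωB97X-D/6-311+G(d,p)//B3LYP-D3(BJ)/def2-SVP in the gas phase. The step comes with a reaction energy in electronic energy between the separate, relaxed molecules of the two sides at ωB97X-D/6-311+G(d,p)//B3LYP-D3(BJ)/def2-SVP in the gas phase that comes to -78.9 kcal/mol. Against the starting level, going from B3LYP-D3(BJ)/def2-SVP to ωB97X-D/6-311+G(d,p)//B3LYP-D3(BJ)/def2-SVP, in electronic energy in the gas phase, raises the barrier, counted from the separated molecules, by 3.0 kcal/mol.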